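`CO[C:8]1=[N:3][C@@H:6](C)[CH2:2]1>>CO[C:8](/[N:3]=[CH:6]/C)=[CH2:2]`

`CO[C:8]1=[N:3][C@H:6](C2OCCO2)[CH2:2]1>>CO[C:8](/[N:3]=[CH:6]/C1OCCO1)=[CH2:2]`

Each of the two reactions drawn here, read from left to right, is a four-electron ring opening of a 1-azetine.

One thing differs between the two structures: the group on C6 is a methyl in the methyl member and a 1,3-dioxolan-2-yl ring in the 1,3-dioxolan-2-yl member. Each starting molecule is a four-membered ring of three carbons and one nitrogen. Going round it, C8 carries a methoxy group and a double bond to N3, N3 is singly bonded to C6, C6 carries one hydrogen and the varied group, and the methylene carbon C2 closes the ring back to C8. The dioxolane group is a five-membered ring with two oxygens, attached through the carbon between them. In both reactions C2-C6 breaks, and that opens the four-membered ring. C2-C8 rises to a double bond, N3-C6 rises to a double bond, and C8-N3 drops to a single bond. No bond forms between atoms that were apart. The varied group sits directly on C6, an atom at one end of the breaking bond, and no bond inside that group changes. Each product is an open chain: a terminal methylene at C2, then C8 with its methoxy group, then N3, then C6 with one hydrogen and the varied group.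

Every barrier below is an electronic energy at B3LYP-D3(BJ)/def2-SVP; the energies in both media rest on the geometries optimised in the gas phase; a gap is called only where it is larger than 1.0 kcal/mol; the zero of both barriers is the reactant at its lowest located minimum. In the gas phase, the methyl member has a barrier of 34.2 kcal/mol and the 1,3-dioxolan-2-yl member one of 38.1 kcal/mol, a gap of 3.9 kcal/mol with the methyl member as the lower. In a conductor-like polarizable continuum model of acetonitrile the barrier is 34.5 kcal/mol for the methyl member and 38.0 kcal/mol for the 1,3-dioxolan-2-yl member: the two lie 3.5 kcal/mol apart, and the methyl member has the lower barrier. The methyl member's barrier moves by +0.3 kcal/mol from the gas phase to the conductor-like model of acetonitrile, the 1,3-dioxolan-2-yl member's by -0.1 kcal/mol; the 1,3-dioxolan-2-yl member's barrier less the methyl member's makes a gap of +3.9 kcal/mol before the change and of +3.5 kcal/mol after, a move of 0.4 kcal/mol. Over 399 counted pairs, made of 336 reactions of this class, the sizes of the moves have these medians: 0.4 kcal/mol for a barrier, 0.4 kcal/mol for a gap; for eight of ten gaps the move is 0.9 kcal/mol or less; where the gap is called in the gas phase, in 266 pairs, the order holds in the conductor-like model of acetonitrile in 248, turns in none and is too close to call in 18; this pair is among those counted. With a further pair of the class in view, the gap in the conductor-like model of acetonitrile is estimated as the gap in the gas phase, plus or minus 0.9 kcal/mol in eight cases of ten; a barrier by itself moves by 0.4 kcal/mol in the median, no further than a gap (0.4 kcal/mol); the 0.9 kcal/mol comes from the spread of the gaps' moves and holds nothing of the error of the continuum model. The gap of this pair moves by 0.4 kcal/mol, which lies within the 0.9 kcal/mol of eight in ten; the methyl member has the lower barrier in the gas phase and in the conductor-like model of acetonitrile alike: the order holds.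

How often such an estimate holds was counted on some computed cases of the class; for further cases it may hold less often.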